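Take this step: `c1(OC)cc(c2c(C)c(oc2c1)/[CH:3]=[N:2]/c1ccc(cc1)F)OC.C1C[N:4]([C@@H](C1)[C:1]([OH:10])=O)/[CH:9]=[CH:7]\C>>c12c(oc(c1C)[C@@H:3]([NH:2]c1ccc(cc1)F)[C@H:7](C)/[CH:9]=[N+:4]1/CCC[C@H]1[C:1](=O)[O-:10])cc(OC)cc2OC`

The forecaster judged the imine a poor electrophile, since the dimethoxy benzofuran ring should donate into the carbon-nitrogen double bond. It reasoned that the fluorine on the aryl group would offer little compensation. That weakness should raise the intrinsic barrier.

What might pull the barrier the other way? The forecaster argued that the enamine should be strongly nucleophilic. It thought that contact between the acid and the imine nitrogen would make the pair stick together. Two large polar partners should also gain much attraction on assembling. The forecaster concluded that this binding would heavily offset the intrinsic barrier and that a positive barrier would remain.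

And the proton? The forecaster expected the carboxylate to form reluctantly, but it reasoned that N2 would grow much more basic as C3-C7 shortened. It argued that the carbon-carbon bond should form first and that the proton should come second. The forecaster pictured H10 well along its transfer but short of the midpoint. The forecaster expected H10-O10 to be stretched well beyond a normal acid bond, and it expected N2-H10 to stay the longer of the two.

Which bonds change, as drawn? Two bonds form, C3-C7 and N2-H10, and H10-O10 breaks. In the substrate, C3 is doubly bonded to N2; in the propanal proline enamine, H10 sits on O10 of the acid group. In the product, C3 is bonded to C7, the C3-N2 and C9-C7 double bonds have become single, the former H10 sits on N2, N4 carries a positive charge with a double bond to C9, and the acid group is a carboxylate with a negative charge on O10. In kind, the step is an addition of a proline enamine to an imine.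

How high does the saddle point stand? Both energies and geometries rest on a neural network potential named OrbMol v2. Counting starts at the separate molecules, in gas-phase electronic energy, unless said otherwise. This step carries a -8.4 kcal/mol reaction energy, between the separate, relaxed molecules of the two sides. The calculation puts the step at a barrier of 4.9 kcal/mol; the blind forecast of 6.0 kcal/mol for the barrier proved 1.1 kcal/mol too high. One starting conformer stands behind the barrier.

What do the bonds look like at the transition state? The bond orders are Wiberg's, from GFN2-xTB. The new carbon-carbon link appears as C3-C7 with a bond order of 0.32 at the saddle point. For the proton, the structure has N2-H10 with a bond order of 0.81 and H10-O10 with a bond order of 0.08. The guess that the carbon-carbon bond would form first did not hold: the structure has the proton already almost fully transferred. Around the reacting atoms it shows C9-C7 with a bond order of 1.39, N4-C9 with a bond order of 1.40 and C3-N2 with a bond order of 1.30. On the acid group there is O10-C1 with a bond order of 1.45.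

And the lengths of these bonds? The carbon-carbon bond comes with C3-C7 at 2.20 Å in the transition structure and C3-C7 measuring 1.60 Å at the path's product end. On the nitrogen side of the proton, the computed structures give N2-H10 at 1.02 Å at the product end. Beside it stands N2-H10 measuring 1.05 Å at the saddle. The guess of 1.35 Å for N2-H10 turned out 0.30 Å too long. On the oxygen side, the acid group has an H10-O10 separation of 0.98 Å in the path's first minimum. Then comes H10-O10 measuring 1.68 Å in the transition structure; the guess of 1.18 Å for H10-O10 came out 0.50 Å too short. The potential was trained to match ωB97M-V/def2-TZVPD. One shift fitted to DFT on steps of this kind lowered the energy of the saddle point by three tenths of a kcal/mol.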